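Exam question: in the step `C[N+:6]([BH-:5](C1CC1)C1CC1)=[CH2:1]>>C[N:6]([B:5](C1CC1)C1CC1)[CH3:1]`, which bonds change, what does the transition state look like, and how high is the barrier?

One new bond has to be made, H5-C1, and one has to be broken, B5-H5. As drawn, from left to right, this step is a hydride shift from boron to carbon in the Lewis adduct of a borane and an imine. The step starts from the Lewis adduct of the borane and the imine, and the B-N bond stays; the saddle point and the path are computed here for that adduct alone, in the gas phase.

The drawn reactant has a formal positive charge on N6 and a formal negative charge on B5. N6 carries a methyl group, is joined to B5 and holds C1, a methylene end, by a double bond. B5 carries H5 and two cyclopropyl groups. In the drawn product both formal charges are gone, C1 has become a second methyl group on N6, and B5 keeps its two cyclopropyl groups and its link to N6. C1-N6 drops to a single bond. B5 and C1 are both bonded to N6, so H5 travels between two neighbours of the same atom.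

The structures leave several questions open. How long is B5-H5 at the transition state, and how close has H5 come to C1? What happens to the charges on the atoms involved? How high is the barrier, and where does the step end?

The geometry comes in three points. The path begins with B5-H5 measuring 1.23 Å at the reactant end of the path. Next comes H5-C1 at 1.91 Å and B5-H5 at 1.27 Å at the transition state. The path closes with H5-C1 measuring 1.09 Å at the product end of the path.

By bond order is meant the Wiberg bond order in the IAO basis, by charge the IAO charge, at B3LYP-D3(BJ)/def2-SVP. How far has each of the two bonds come? For the new bond, H5-C1 has made 11% of its change in bond order at the transition state. For the bond being broken, B5-H5 has made 19% of its change in bond order. The two forming and breaking bonds have made 15% of their change in bond order on average, and this is an early transition state. Along the path the bonds change in one stage.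

What of the bonds from N6 to C1 and B5? The optimised structure has C1-N6 with a bond order of 1.52 at the transition state and B5-N6 with a bond order of 0.59.

Which motion carries the system across? The transition state has a single imaginary frequency of 337i cm-1, and of the stretching of the two forming and breaking bonds in the imaginary mode, H5-C1 makes up 98%.

Now the charges, each atom at two points of the path. For the travelling atom, the calculation places -0.05 e on H5 at the reactant end of the path and 0.00 e on H5 at the transition state. Boron comes next, with -0.05 e on B5 at the reactant end of the path and 0.04 e on B5 at the transition state. The receiving carbon has -0.07 e on C1 at the reactant end of the path and 0.00 e on C1 at the transition state.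

What remains is the energy. Unless the sentence names something else, read every energy as free energy (low modes after Grimme, 1 M) at ωB97M-V/def2-TZVP on geometries from B3LYP-D3(BJ)/def2-SVP in the gas phase and every barrier as measured from the minimum at the reactant end of the path. The climb comes out as a 24.1 kcal/mol barrier in free energy (low modes after Grimme, 1 M) above the minimum at the reactant end of the path at ωB97M-V/def2-TZVP//B3LYP-D3(BJ)/def2-SVP in the gas phase. Where does the step end? The step closes with a reaction energy of -32.4 kcal/mol in free energy (low modes after Grimme, 1 M) between the minima at the two ends of the path at ωB97M-V/def2-TZVP//B3LYP-D3(BJ)/def2-SVP in the gas phase.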